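`[CH:6]#[N+:8][O-:2].c1ccc([C:5](c2ccccc2)=[S:7])cc1>>c1ccc([C:5]2(c3ccccc3)[O:2][N:8]=[CH:6][S:7]2)cc1`

`Cl[C:6]#[N+:8][O-:2].c1ccc([C:5](c2ccccc2)=[S:7])cc1>>Cl[C:6]1=[N:8][O:2][C:5](c2ccccc2)(c2ccccc2)[S:7]1`

As drawn, from left to right, either reaction is a 1,3-dipolar cycloaddition of a nitrile oxide to a thiocarbonyl group.

Same in the hydrogen member and the chloro member: the thiocarbonyl partner, thiobenzophenone, with C5 doubly bonded to S7 and carrying two phenyl rings. Also the same: the three-atom chain of the nitrile oxide, C6, N8 and O2, with a formal plus charge on N8 and a formal minus charge on O2. C6 is triply bonded to N8, and N8 is singly bonded to O2. Two bonds form, with the same pairing in both reactions: C6-S7 joins the nitrile oxide carbon to sulfur, and O2-C5 joins the oxide oxygen to the thiocarbonyl carbon. No bond breaks in the drawing. C6-N8 is drawn triple on the left and double on the right, and S7-C5 drops to a single bond. The one changed group is the substituent on C6: a hydrogen atom in the hydrogen member, a chlorine atom in the chloro member. It sits directly on C6, an atom of the new C6-S7 bond, and is itself part of neither new bond. Each product is a neutral five-membered ring running C5, O2, N8, C6, S7 and back to C5. In it, C5 carries both phenyl rings, and C6 is doubly bonded to N8 and still carries its hydrogen or chlorine.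

Two barriers that lie 1.0 kcal/mol or less apart count as too close to call; both members' barriers are counted from the separated molecules; every barrier below is an electronic energy in the gas phase; one set of geometries, from B3LYP-D3(BJ)/def2-SVP, serves both levels.

At M06-2X/def2-TZVP the calculation gives 9.1 kcal/mol for the hydrogen member and 5.2 kcal/mol for the chloro member: the chloro member has the lower barrier, by 3.9 kcal/mol.

For the hydrogen member the barrier at ωB97M-V/def2-TZVP is 7.6 kcal/mol, for the chloro member it is 3.0 kcal/mol: the two lie 4.6 kcal/mol apart, and the chloro member has the lower barrier.

With the change of level the hydrogen member's barrier moves by -1.5 kcal/mol and the chloro member's by -2.2 kcal/mol; with its sign, as the chloro member's barrier less the hydrogen member's, the gap reads -3.9 kcal/mol and then -4.6 kcal/mol: a move of 0.7 kcal/mol.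

Over 55 counted pairs, made of 52 reactions of this class, a single barrier moves by a median of 2.2 kcal/mol, the gap of a pair by a median of 0.3 kcal/mol, signs left aside; eight of ten gaps stay within 0.7 kcal/mol; taken over the 34 pairs whose gap is called at M06-2X/def2-TZVP: the same order at ωB97M-V/def2-TZVP in 34, the other order in none, too close to call in none; this pair is among those counted.

As for a further pair of this class, the gap at ωB97M-V/def2-TZVP is usually found within 0.7 kcal/mol of the gap at M06-2X/def2-TZVP; a single barrier is another matter: its median move, 2.2 kcal/mol, is at least twice the gap's, 0.3 kcal/mol; the 0.7 kcal/mol comes from the spread of the gaps' moves and says nothing of the error of either level.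

The gap of this pair moves by 0.7 kcal/mol, which lies within the 0.7 kcal/mol that covers eight cases of ten; the chloro member has the lower barrier at M06-2X/def2-TZVP and at ωB97M-V/def2-TZVP alike: the order holds.

How often such an estimate holds was counted on some computed cases of the class; for further cases it may hold less often.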